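A forecaster working from the drawing alone could see the atoms, their connections and the bonds that must change, along with the level and the medium of the calculation to come. It could see no energy, no length and no bond order from that calculation, and its estimates are to be read with that limit in mind. The reaction as drawn is `CN(C)C(=O)[C:10]1=[CH:1][CH:2]=[CH:6][CH2:7][S:5](=O)(=O)[CH2:9]1>>CN(C)C(=O)[C:10](/[CH:1]=[CH:2]\[CH:6]=[CH2:7])=[CH2:9].O=[S:5]=O`. The step drawn here, read from left to right, is a cheletropic loss of sulfur dioxide from a 2,7-dihydrothiepine 1,1-dioxide to a hexa-1,3,5-triene whose middle double bond is cis along the chain.

The reactant is a seven-membered ring. One ring atom is the sulfur S5, which bears two oxygens and is bonded to the two methylene carbons C7 and C9. The remaining ring atoms, C10, C1, C2 and C6, form a diene, with the double bonds C1-C10 and C6-C2. C10 carries the dimethylamide group and is bonded to C9, whereas C6 is bonded to C7. The drawing requires two bonds to break, C7-S5 and C9-S5, and the sulfur leaves with its two oxygens as sulfur dioxide. In the open chain on the right, C7-C6, C2-C1 and C10-C9 rise to double bonds, while C6-C2 and C1-C10 drop to single bonds. The dimethylamide group stays on C10.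

Three questions can be put to these structures: how high the barrier stands, how long the two partial bonds are at the transition state, and where along the path that transition state lies.

The forecaster reasoned that a seven-membered sulfone should give up sulfur dioxide more readily than its five-membered analogue. It thought that the developing triene could take up its preferred geometry with little distortion. The forecaster concluded that the barrier would stay beneath that of the five-membered case.

The forecaster reasoned that the dimethylamide group on C10 should matter for the two lengths. It mistakenly supposed that, as C9-S5 stretched, the orbital emerging at C9 would be conjugated through C10 into the amide carbonyl, and that this conjugation should lower the cost of stretching; in fact the amide sits on the middle carbon of the allyl unit C9-C10-C1 and is only cross-conjugated. The forecaster thought, again mistakenly, that C7 had no such help beyond the ring diene, though that diene links an orbital emerging at C7 to the amide carbonyl. C9-S5 was therefore expected to be the longer partial bond, with C7-S5 lagging somewhat behind it.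

Both bonds were expected to be short of fully broken at the transition state. The forecaster judged that the developing conjugation would compensate for any lean toward the reactant side, and it concluded that the transition state would be central.

The calculation can now be taken item by item. The path runs in one stage. The energies come next. Barriers are counted from the reactant at its lowest located minimum; unless something else is named they are given in enthalpy, in the gas phase, at M06-2X/def2-TZVP//B3LYP-D3(BJ)/def2-SVP. Between the two ends of the step lies a 17.8 kcal/mol reaction energy in enthalpy between the separate, relaxed molecules of the two sides at M06-2X/def2-TZVP//B3LYP-D3(BJ)/def2-SVP in the gas phase. The climb to the transition state comes out as a barrier of 30.9 kcal/mol in enthalpy above the reactant at its lowest located minimum at M06-2X/def2-TZVP//B3LYP-D3(BJ)/def2-SVP in the gas phase. The blind forecast of 28.0 kcal/mol for the barrier in enthalpy above the reactant at its lowest located minimum at M06-2X/def2-TZVP//B3LYP-D3(BJ)/def2-SVP in the gas phase lies 2.9 kcal/mol under the calculated value.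

The lengths are the next item. The optimised structures have C7-S5 measuring 1.84 Å at the reactant end of the path and C7-S5 measuring 2.32 Å at the transition state. The forecast of 2.33 Å for C7-S5 is 0.01 Å longer than the calculated value and counts as a hit. On the other side of the sulfur, the path takes C9-S5 measuring 1.86 Å at the reactant end of the path to C9-S5 measuring 2.45 Å at the transition state. The forecast of 2.48 Å for C9-S5 is 0.03 Å longer than the calculated value and counts as a hit. Set side by side, C9-S5 at the transition state, 2.45 Å, is longer than C7-S5, 2.32 Å.

One further measure needs its convention. The bond orders are of Wiberg's kind, in the IAO basis and the charges are IAO charges, at B3LYP-D3(BJ)/def2-SVP. In bond order, the bond order of C7-S5 at the transition state, 0.30, is larger than that of C9-S5, 0.23. The bonds of the carbon chain form a separate group: none of them breaks, and each changes between single and double in the drawing. The three bonds drawn double in the triene show a bond order of 1.48 for C7-C6 at the transition state, a bond order of 1.52 for C2-C1 and a bond order of 1.50 for C10-C9. The two drawn single there show a bond order of 1.34 for C6-C2 and a bond order of 1.29 for C1-C10.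

The sulfur atom and its two carbon neighbours are the atoms that part company, so their charges are worth setting beside the values of the reactant. For the sulfur the values are 1.90 e on S5 at the reactant end of the path and 1.47 e on S5 at the transition state. At the first carbon the calculation has -0.44 e on C7 at the reactant end of the path and -0.33 e on C7 at the transition state. The other carbon shows -0.44 e on C9 at the reactant end of the path and -0.31 e on C9 at the transition state.

How far the two breaking bonds have travelled is the remaining item. The pair shows a synchronicity of 0.96 at the transition state. C7-S5 has made 63% of its change in bond order at the transition state, and C9-S5 has made 68% of its change in bond order. The two breaking bonds have made 65% of their change in bond order on average. The blind forecast that the transition state would be central does not hold: this is a late transition state.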